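Student: In this rearrangement the methoxy group and the hydroxymethyl group seem to swap carbons. How does that run, and how high is the climb?

Let us start with what is drawn. The reactant is `C[O:7][CH2:2][C:6](N)(N)[CH2:5]O` and the product is `C[O:7][C:6](N)(N)[CH2:2][CH2:5]O`. C2 is a methylene carbon that carries the methoxy oxygen O7. Its neighbour C6 carries two amino groups and the hydroxymethyl carbon C5. The link between C2 and C6 is there on both sides of the arrow. Around it, four bonds are involved: C2-O7 breaks, C6-C5 breaks, C6-O7 forms and C2-C5 forms. The reacting atoms C2, C6, C5 and O7 make up a ring of four atoms at the transition state.

What would one expect from the structures alone? A forecaster who saw no numbers reasoned that the lone pairs on O7 let the oxygen bridge readily. It reasoned that the two amino groups on C6 should steady any positive charge arising there. The oxygen was therefore expected to lean toward C6 while still bound to C2, so that C6-O7 would change before C2-O7. The forecaster thought that C5 should bridge poorly for want of lone pairs, and that it would move only once the oxygen bridge was in place. From this the forecaster concluded that the path would run in two stages through one saddle point. The forecaster judged reactant and product to be close in energy, so the transition state should be central. The forecaster also argued that moving two groups at once through a four-centre arrangement should be costly, and it guessed a barrier on that ground.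

Now to the calculation, with two conventions set down beforehand. On energies: unless something else is named, an energy here is an electronic energy at B3LYP-D3(BJ)/def2-SVP in the gas phase, and a barrier is counted from the minimum at the reactant end of the path. On bonding: by bond order is meant the Wiberg bond order in the IAO basis.

Follow the path from the reactant end and stop at its top, looking at all four changing bonds around C2 and C6. There, 34% into the stretch of the path in which the bonds change, the electronic energy at B3LYP-D3(BJ)/def2-SVP in the gas phase stands at 79.5 kcal/mol above the minimum at the reactant end of the path; C2-C5 is 2.10 Å long (bond order 0.39), C6-O7 is 2.48 Å long (0.05), C6-C5 is 2.27 Å long (0.24), C2-O7 is 1.98 Å long (0.32). Where that top lies can be said directly: the transition state lies at 34% of the stretch of the path in which the bonds change. The blind forecast that the transition state would be central holds: judged by how far the bond changes have come, the transition state is central.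

How do the two bonds to oxygen stand against each other at this place? In the optimised saddle point, at the transition state, C6-O7 is less advanced than C2-O7. Each of them also has its own mark on the path: C2-O7 is half changed at 27% of the stretch of the path in which the bonds change, and C6-O7 is half changed at 75% of that stretch. Turning to the sequence: the blind forecast that C6-O7 would change before C2-O7 along the path does not hold: along the path C2-O7 changes before C6-O7. The two bonds to C5 can each be set against the new bond to oxygen as well: along the path C6-O7 lags behind C6-C5, and along the path C6-O7 lags behind C2-C5. So the guess that C5 would move only once the oxygen bridge was in place does not hold. As to the way the path is divided, the blind forecast that the path would run in two stages does not hold: along the path the bonds change in one stage.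

Next look at the product end, and there above all at how O7 stands toward C6. At that place, 99% into the stretch of the path in which the bonds change, the electronic energy at B3LYP-D3(BJ)/def2-SVP in the gas phase stands at 5.5 kcal/mol above the minimum at the reactant end of the path; C2-C5 is 1.52 Å long (bond order 0.99), C6-O7 is 1.71 Å long (0.69), C6-C5 is 2.58 Å long (0.00), C2-O7 is 2.40 Å long (0.02).

That leaves your question about the height. The path itself has a barrier in electronic energy above the minimum at the reactant end of the path at B3LYP-D3(BJ)/def2-SVP in the gas phase that comes to 79.5 kcal/mol. A second energy evaluation on the same geometries yields a barrier in electronic energy above the minimum at the reactant end of the path at ωB97M-V/def2-TZVP//B3LYP-D3(BJ)/def2-SVP in the gas phase that comes to 86.3 kcal/mol. For the height, then: the blind forecast of 45.0 kcal/mol for the barrier in electronic energy above the minimum at the reactant end of the path at B3LYP-D3(BJ)/def2-SVP in the gas phase lies 34.5 kcal/mol under the calculated value.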